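Let us start with what stands on the board. `CC(=O)OC[n:6]1[n:1][n:2][c:9](-c2ccccc2)[n:8]1` is a five-membered ring of four nitrogens and one carbon. N6 carries the acetoxymethyl group, and C9 carries the phenyl group. Around the ring, N6 is bonded to N1 and N8, N2 is bonded to N1 and C9, and N8 is the ring atom that joins N6 to C9. Here is the whole step with its labels: `CC(=O)OC[n:6]1[n:1][n:2][c:9](-c2ccccc2)[n:8]1>>CC(=O)OC[N-:6][N+:8]#[C:9]c1ccccc1.[N:1]#[N:2]`. As drawn, from left to right, this step is a loss of dinitrogen from a 2,5-disubstituted tetrazole to a nitrile imine.

Reading the two sides, we see that C9-N2 breaks and N6-N1 breaks. N1 and N2 leave as dinitrogen, drawn with a triple bond. What remains is an open chain: N6 keeps the acetoxymethyl group and is drawn with a formal negative charge, N8 is drawn with a formal positive charge, and a triple bond is drawn from N8 to C9, which keeps the phenyl group.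

Our questions are these. How high is the saddle point between the two sides? What separates the two sides in energy? And how far do those two numbers differ from one level of theory to the next?

The saddle point and the minima on both sides were optimised at B3LYP-D3(BJ)/def2-SVP, the geometry's own level. Every other level we discuss is a single point on those geometries. Unless something else is named, an energy here is an electronic energy at B3LYP-D3(BJ)/def2-SVP in the gas phase, and a barrier is counted from the reactant at its lowest located minimum. For this step the calculation gives a barrier of 39.4 kcal/mol in electronic energy above the reactant at its lowest located minimum at B3LYP-D3(BJ)/def2-SVP in the gas phase. Beside it we write a reaction energy in electronic energy between the separate, relaxed molecules of the two sides at B3LYP-D3(BJ)/def2-SVP in the gas phase that comes to 20.8 kcal/mol.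

Now we take the other levels, one functional at a time. The next name on the board is M06-2X/6-311+G(d,p). Single points there yield a barrier of 44.6 kcal/mol in electronic energy above the reactant at its lowest located minimum at M06-2X/6-311+G(d,p)//B3LYP-D3(BJ)/def2-SVP in the gas phase. For the two sides we write down a reaction energy in electronic energy between the separate, relaxed molecules of the two sides at M06-2X/6-311+G(d,p)//B3LYP-D3(BJ)/def2-SVP in the gas phase that comes to 18.4 kcal/mol. Going from B3LYP-D3(BJ)/def2-SVP to M06-2X/6-311+G(d,p)//B3LYP-D3(BJ)/def2-SVP, in electronic energy in the gas phase, raises the barrier, counted from the reactant at its lowest located minimum, by 5.2 kcal/mol.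

We keep that functional and change the basis set, which brings us to M06-2X/def2-TZVP. Here we find a barrier of 45.1 kcal/mol in electronic energy above the reactant at its lowest located minimum at M06-2X/def2-TZVP//B3LYP-D3(BJ)/def2-SVP in the gas phase. Alongside it comes a reaction energy in electronic energy between the separate, relaxed molecules of the two sides at M06-2X/def2-TZVP//B3LYP-D3(BJ)/def2-SVP in the gas phase that comes to 17.2 kcal/mol. Going from B3LYP-D3(BJ)/def2-SVP to M06-2X/def2-TZVP//B3LYP-D3(BJ)/def2-SVP, in electronic energy in the gas phase, raises the barrier, counted from the reactant at its lowest located minimum, by 5.7 kcal/mol.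

One functional remains, in ωB97M-V/def2-TZVP. Its single points yield a barrier of 46.3 kcal/mol in electronic energy above the reactant at its lowest located minimum at ωB97M-V/def2-TZVP//B3LYP-D3(BJ)/def2-SVP in the gas phase. With it we write a reaction energy in electronic energy between the separate, relaxed molecules of the two sides at ωB97M-V/def2-TZVP//B3LYP-D3(BJ)/def2-SVP in the gas phase that comes to 21.5 kcal/mol. Going from B3LYP-D3(BJ)/def2-SVP to ωB97M-V/def2-TZVP//B3LYP-D3(BJ)/def2-SVP, in electronic energy in the gas phase, raises the barrier, counted from the reactant at its lowest located minimum, by 6.9 kcal/mol.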